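Bonds at stake in `CC[C:9](=O)[O:2]/[C:3](C)=[N:5]/C(F)(F)F>>CC[C:9](=O)[N:5](C(F)(F)F)[C:3](C)=[O:2]`: N5-C9 has to be made, O2-C9 has to be broken. The step drawn here, read from left to right, is a Mumm rearrangement.

Reactant: one open-chain molecule, an isoimide. C9 is a carbonyl carbon carrying an ethyl group and its own carbonyl oxygen, and its third neighbour is O2. O2 bridges C9 and C3 through two single bonds. C3 carries a methyl group and is double-bonded to N5, whose only other substituent is a trifluoromethyl group. N5 and C9 share no bond in the drawing; they are the two ends of the chain C9, O2, C3, N5. In the step, C9 exchanges O2 for N5 as its partner, C3-O2 rises to a double bond and C3-N5 drops to a single bond.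

Product: an imide. N5 now bears three carbons: C3, C9 and the trifluoromethyl carbon. O2 is now a terminal carbonyl oxygen on C3, and C9 has N5 as its third neighbour.

The two barriers are taken from the reactant at its lowest located minimum; one level serves throughout, B3LYP-D3(BJ)/def2-SVP in the gas phase, for geometries and harmonic frequencies too; in this class one molecule passes through the saddle point. The zero-point energy is the vibrational energy left at absolute zero; the saddle point's share less the starting point's is added to the electronic barrier. A barrier of 15.7 kcal/mol with zero-point energy stands beside this step's electronic barrier of 16.4 kcal/mol: the correction is -0.7 kcal/mol. A median correction of -0.8 kcal/mol comes from 155 counted steps of the class; the range -1.1 kcal/mol to -0.6 kcal/mol covers four of five; the step told here lies inside that range. The class's lesson for a further step: electronic barrier less 0.8 kcal/mol for the barrier with zero-point energy; a margin of 0.3 kcal/mol covered at least four in five counted steps. For this step the median correction gives 15.6 kcal/mol, the computed barrier 15.7 kcal/mol: a gap of 0.1 kcal/mol, inside the margin.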